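Which bonds change in the step `CC(=O)/[CH:1]=[CH:2]\[CH:5]=[CH:6]/[CH:7]=[CH2:4]>>CC(=O)[C@H:1]1[CH2:4][CH:7]=[CH:6][CH:5]=[CH:2]1`, and how high is its barrier?

One bond has to be made, C4-C1, and no bond has to be broken outright; the rest of the work lies in bonds that change their order. The reactant `CC(=O)/[CH:1]=[CH:2]\[CH:5]=[CH:6]/[CH:7]=[CH2:4]` is an open chain of six carbons, running C1, C2, C5, C6, C7, C4, with double bonds at C2-C1, C6-C5 and C4-C7. C1 bears the acetyl group, and C4 is a bare methylene end. The double bond C6-C5 is drawn cis, with C2 and C7 on the same side of it, so the two chain ends can reach each other.

C4-C1 forms, and C1 and C4 can keep their valence only if C2-C1 drops to a single bond and C4-C7 drops to a single bond. C2 and C7 then each lack one bond. C6-C5 drops to a single bond, which frees one bond at C5 and one at C6, and with these C5-C2 rises to a double bond and C7-C6 rises to a double bond. Three carbon-carbon double bonds go in, two come out, and the new ring bond makes up the balance.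

The product `CC(=O)[C@@H:1]1[CH:2]=[CH:5][CH:6]=[CH:7][CH2:4]1` is a six-membered ring with two ring double bonds and the acetyl group on a ring carbon. Reactant and product are isomers: no atom enters or leaves, and no hydrogen moves. The acetyl group stays on C1, and its carbon-oxygen double bond is drawn alike on both sides. In the product C1 carries hydrogen, the acetyl group, C2 and C4, and it is a stereocentre as drawn.

Each number in a solvent rests on single points at the gas-phase geometries, in electronic energy at B3LYP-D3(BJ)/def2-SVP, and is set against the gas phase; the barrier is counted from the minimum at the reactant end of the path; up to 0.5 kcal/mol counts as about the same. The calculation finds a barrier of 18.3 kcal/mol in the gas phase. With the conductor-like model, acetonitrile lowers the barrier by 0.1 kcal/mol; toluene lowers it by 0.1 kcal/mol: both count as about the same as in the gas phase. With SMD, acetonitrile lowers the barrier by 0.4 kcal/mol; toluene lowers it by 0.3 kcal/mol: both count as about the same as in the gas phase. For each solvent the two continuum models, the conductor-like one and SMD, give barriers within 0.5 kcal/mol of each other. The charges are IAO charges. The labelled atoms are the six chain carbons as drawn, C1, C2, C5, C6, C7 and C4: at them C4-C1 forms, C2-C1, C6-C5 and C4-C7 drop to single bonds, and C5-C2 and C7-C6 rise to double bonds. Signs aside, the labelled atoms bear about as much charge at the transition state as at the reactant end of the path. Of every 100 steps computed alike whose labelled atoms bear about as much charge, signs aside, at the transition state, acetonitrile in the conductor-like model lowers the barrier in 48, leaves it about the same in 35 and raises it in 17: this step is one of the 35 with about the same barrier; in SMD acetonitrile leaves this step's barrier about the same.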